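`CC(=O)[N-:4]/[N+:8](C)=[N:3]/C.CO[C:9](C)=[CH2:6]`

Which of the bonds N3-C9, N4-C6, N3-N8 and C9-C6 have to be made, and which have to be changed, in `CC(=O)[N-:4]/[N+:8](C)=[N:3]/C.CO[C:9](C)=[CH2:6]>>CO[C@@:9]1(C)[N:3](C)[N:8](C)[N:4](C(C)=O)[CH2:6]1`?

The step drawn here, read from left to right, is a 1,3-dipolar cycloaddition of an azimine to an alkene.

N3-C9 and N4-C6 are the two new bonds. N3-N8 drops to a single bond, C9-C6 drops to a single bond, and no bond is drawn as broken. In the azimine `C/[N:3]=[N+:8](\C)[N-:4]C(C)=O` the chain of nitrogens runs N3, N8, N4. N3 carries a methyl group and its double bond to N8, N8 carries a methyl group and the formal positive charge, and N4 carries an acetyl group and the formal negative charge. In the alkene `[CH2:6]=[C:9](C)OC` the double bond joins C6, a methylene end, to C9, which carries a methoxy group and a methyl group. The product `CO[C@:9]1(C)[CH2:6][N:4](C(C)=O)[N:8](C)[N:3]1C` holds a new five-membered ring with neutral nitrogens, in which N4 now bears C6 and C9 is a stereocentre bearing N3.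

One level throughout, B3LYP-D3(BJ)/def2-SVP, gas phase, geometries and harmonic frequencies included; in this class two molecules meet at the saddle point; each barrier is taken from the separated molecules. This step's numbers are for its exo transition state. Endo and exo go by the alkene's methyl group here, and not by its ether group.

No vibration is ever at rest; what all of them keep at absolute zero is the zero-point energy, and its change enters the barrier.

For this step the calculation gives 11.0 kcal/mol in electronic energy and 12.3 kcal/mol with zero-point energy: its correction is +1.3 kcal/mol.

In the 198 steps counted for this class the median correction is +1.6 kcal/mol, four in five from +1.2 kcal/mol to +2.0 kcal/mol; this step's correction lies inside that range.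

On a further step of the class add 1.6 kcal/mol to the electronic barrier and keep a margin of 0.4 kcal/mol: that held in at least four of five counted steps.

Here: 12.6 kcal/mol by the sum, 12.3 kcal/mol by the calculation: 0.3 kcal/mol apart, inside the margin. B3LYP-D3(BJ)/def2-SVP puts this step's electronic barrier too low: on the same geometries ωB97M-V/def2-TZVP gives 19.7 kcal/mol.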